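In the nitrone `C/[CH:9]=[N+:2](/C)[O-:3]`, a methyl group and a hydrogen sit on the carbon C9, a second methyl group sits on the positively charged nitrogen N2, and the oxygen O3 on that nitrogen carries the negative charge. In the imine `FC(F)(F)[N:8]=[CH2:5]`, the trifluoromethyl group sits on the nitrogen N8, and the carbon C5 is a methylene end. The step as drawn is `C/[CH:9]=[N+:2](/C)[O-:3].FC(F)(F)[N:8]=[CH2:5]>>C[C@H:9]1[N:2](C)[O:3][N:8](C(F)(F)F)[CH2:5]1`. The step drawn here, read from left to right, is a 1,3-dipolar cycloaddition of a nitrone to an imine. This way round is one of two ways in which these two partners could add; calculation alone does not settle which way such partners take in an experiment.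

The left side holds two separate molecules, and the right side holds one, the product `C[C@H:9]1[N:2](C)[O:3][N:8](C(F)(F)F)[CH2:5]1`. Two bonds form: C9-C5 joins the carbon of the nitrone to the carbon of the imine, and O3-N8 joins the oxygen of the nitrone to the nitrogen of the imine. No bond breaks outright: the double bond C9-N2 drops to a single bond, and the double bond C5-N8 drops to a single bond. The formal charges on N2 and O3 are gone on the product side. The product is a saturated ring of five atoms, with its oxygen between its two nitrogens. On the product side C9 is a stereocentre, and the drawing gives it one configuration.

Both reaction energies are differences between the separate, relaxed molecules of the two sides, product side less reactant side; geometries, harmonic frequencies and energies are all computed at B3LYP-D3(BJ)/def2-SVP in the gas phase; the class is one in which two molecules become one; each species counts as an ideal gas at 1 atm, 298.15 K. This step has an electronic reaction energy of 2.3 kcal/mol; in free energy it stands at 19.8 kcal/mol: a correction of +17.5 kcal/mol. The entropy term alone comes to +15.0 kcal/mol: the product is one molecule where two moved and turned freely, and that motion is now vibration; beside the entropy term stands +2.5 kcal/mol of zero-point energy and thermal enthalpy. Across all classes, over 22,021 computed steps in which two molecules become one (none larger than 28 non-hydrogen atoms), the median of the corrections is +18.1 kcal/mol and four in five fall between +16.1 kcal/mol and +19.7 kcal/mol; a step of an unknown class can go by this: add 18.1 kcal/mol to its electronic reaction energy, give or take 2.0 kcal/mol. That count is mostly of cycloadditions, though, and a whole class of any kind can lie outside its margin, often at about 15 kcal/mol. Within the class, over 73 counted steps, the correction has its median at +17.6 kcal/mol; +17.0 kcal/mol to +18.6 kcal/mol holds four of five; this step's own correction lies inside that range. The finer rule puts the reaction energy in free energy of a further step of the class at its electronic reaction energy plus 17.6 kcal/mol, margin 1.0 kcal/mol (how far that range reaches from its median); neither margin says how accurate a reaction energy is at this level: each measures the spread of the correction. On this step the coarser rule gives 20.4 kcal/mol against 19.8 kcal/mol computed: 0.6 kcal/mol apart, inside the coarser rule's margin of 2.0 kcal/mol. By the class's rule the estimate is 2.3 kcal/mol plus 17.6 kcal/mol, or 19.9 kcal/mol: a gap of 0.1 kcal/mol to the computed 19.8 kcal/mol, inside that rule's margin of 1.0 kcal/mol; of the two the class's rule lands nearer.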